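How high is the price of opening this four-membered ring? The step as drawn is `CO[C:6]1=[N:4][C@H:7](c2ccc(F)cc2)[CH2:9]1>>CO[C:6](/[N:4]=[CH:7]\c1ccc(F)cc1)=[CH2:9]`.

The step drawn here, read from left to right, is a four-electron ring opening of a 1-azetine.

In the reactant the ring holds C6, N4, C7 and C9. A methoxy group sits on C6, a fluorophenyl group sits on C7, and C9 is a plain methylene carbon. In the product the ring is gone: C6 carries the methoxy group and a methylene end, and N4 links C6 to C7, which holds the fluorophenyl group. Reading across the arrow, C9-C7 breaks and no new bond forms between separate atoms. C9-C6 rises to a double bond, N4-C7 rises to a double bond, and C6-N4 drops to a single bond.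

What does the ring look like at the top of the pass? The ring starts out with a C9-C7 distance of 1.57 Å at the reactant end of the path, and the calculation then has a C9-C7 distance of 2.23 Å at the transition state.

Charges are IAO charges and bond orders are Wiberg bond orders in the IAO basis, at B3LYP-D3(BJ)/def2-SVP. How far has the break come at that point? C9-C7 stands at 51% of its change in bond order at the transition state. The breaking bond itself appears as C9-C7 with a bond order of 0.49. And the other three bonds on the list? The optimised saddle point has C9-C6 with a bond order of 1.27, N4-C7 with a bond order of 1.30 and C6-N4 with a bond order of 1.46. This is a central transition state.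

Which end of the breaking bond takes up electrons as the two carbons part? The methylene end shows -0.29 e on C9 at the reactant end of the path and then -0.39 e on C9 at the transition state. The other end shows 0.02 e on C7 at the reactant end of the path and then 0.08 e on C7 at the transition state.

Now for the price. What follows is electronic energy at PBE0-D3(BJ)/def2-TZVP on geometries from B3LYP-D3(BJ)/def2-SVP in the gas phase wherever nothing else is named, with each barrier counted from the minimum at the reactant end of the path. Opening the ring takes a 40.2 kcal/mol barrier in electronic energy above the minimum at the reactant end of the path at PBE0-D3(BJ)/def2-TZVP//B3LYP-D3(BJ)/def2-SVP in the gas phase. And where does the open chain end up? For this step the calculation has a reaction energy in electronic energy between the minima at the two ends of the path at PBE0-D3(BJ)/def2-TZVP//B3LYP-D3(BJ)/def2-SVP in the gas phase that comes to 10.0 kcal/mol.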